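Look at the reacting atoms in `C[C:2](=[O:7])[CH2:9][B:4](Cl)Cl>>C[C:2]([O:7][B:4](Cl)Cl)=[CH2:9]`, and you can read the groups straight away: C2 carries a methyl group and a carbonyl oxygen, O7, and its neighbour C9 is a methylene carbon that carries boron, B4, with two chlorines on it.

As drawn, from left to right, this step is a 1,3-shift of boron from carbon to oxygen in an alpha-boryl ketone.

What do you have on the left? One neutral molecule, a methyl ketone whose other substituent is that boron-bearing methylene group. Boron has three neighbours here: C9 and the two chlorines. O7 has a single neighbour, C2, joined to it by a double bond. No formal charge is drawn on any atom, and no second molecule comes in: one species stands on the left, one on the right, and both are built from the same atoms.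

Which bonds change? Read them off the labels. B4-O7 forms. B4-C9 breaks. C9-C2 rises to a double bond. C2-O7 drops to a single bond. And what is left untouched? The methyl group on C2, the two hydrogens on C9 and the two chlorines on B4 keep their places, and no hydrogen shifts between atoms.

What is new on the right? You now have a boron enolate. Its boron bears O7 and the two chlorines, with no carbon neighbour at all, and O7 now has two neighbours, boron and C2. C9 has become a terminal methylene group, doubly bonded to C2.

Barriers from the reactant at its lowest located minimum, in electronic energy, in the gas phase, on geometries optimised at B3LYP-D3(BJ)/def2-SVP.

Between M06-2X/def2-TZVP and ωB97M-V/def2-TZVP this step's barrier moves by +1.0 kcal/mol: from 9.9 kcal/mol to 10.9 kcal/mol.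

For that change the class's median is +0.5 kcal/mol over 50 steps computed alike; eight of ten lie between +0.1 kcal/mol and +1.0 kcal/mol; this step lies at the upper edge of that span.

The class's median move, +0.5 kcal/mol, is small: what counts on a next step of this class computed alike is the allowance: the barrier at M06-2X/def2-TZVP with the median added came within 0.5 kcal/mol of the barrier at ωB97M-V/def2-TZVP in eight of ten or more of these steps.

This step's own sum, 10.4 kcal/mol, misses its barrier at ωB97M-V/def2-TZVP by 0.5 kcal/mol: within the allowance; without the median added the miss is 1.0 kcal/mol; this step is itself among the 50 steps counted.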